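`[CH:2]#[N+:7][O-:1].CC1(C)CC(C)(C)[C:6]1=[S:4]`

Two bonds have to be made here, C2-S4 and O1-C6, and the whole job is drawn in `[CH:2]#[N+:7][O-:1].CC1(C)CC(C)(C)[C:6]1=[S:4]>>CC1(C)CC(C)(C)[C:6]12[O:1][N:7]=[CH:2][S:4]2`. No pair of atoms comes apart outright. On the left, C2 carries one hydrogen and is bonded to N7, and N7 carries O1. In the other partner, S4 is double-bonded to C6, a member of a four-membered carbon ring in which both neighbours of C6 carry two methyl groups. S4-C6 drops to a single bond. C2-N7 is drawn triple on the left and double on the right. C6 ends up carrying both O1 and S4, and it stays in the four-membered ring.

The step drawn here, read from left to right, is a 1,3-dipolar cycloaddition of a nitrile oxide to a thiocarbonyl group.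

At the saddle point the reacting atoms C2, N7, O1, C6 and S4 form a ring of five atoms. That saddle point and the minima on both sides were optimised at B3LYP-D3(BJ)/def2-SVP, and every other level here is a single point on those structures. Anyone planning this reaction has plain questions. How high is the barrier? How far does that number differ from level to level? How much energy lies between the two sides?

Here the level is B3LYP-D3(BJ)/def2-SVP in the gas phase, energies are told in electronic energy and a barrier is measured from the separated molecules, save where something else is named.

Changing the basis set comes first: set against B3LYP-D3(BJ)/def2-SVP, B3LYP-D3(BJ)/6-31G(d)//B3LYP-D3(BJ)/def2-SVP moves the barrier, counted from the separated molecules, by 0.7 kcal/mol: the two values count as about the same; both barriers are in electronic energy in the gas phase. A second change of basis set comes next: set against B3LYP-D3(BJ)/def2-SVP, B3LYP-D3(BJ)/def2-TZVP//B3LYP-D3(BJ)/def2-SVP raises the barrier, counted from the separated molecules, by 2.9 kcal/mol; both barriers are in electronic energy in the gas phase. The remaining level changes both functional and basis set: set against B3LYP-D3(BJ)/def2-SVP, ωB97X-D/def2-TZVP//B3LYP-D3(BJ)/def2-SVP raises the barrier, counted from the separated molecules, by 7.4 kcal/mol; both barriers are in electronic energy in the gas phase.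

Now the barriers themselves, in the same order of levels. The starting value is a 4.5 kcal/mol barrier at B3LYP-D3(BJ)/def2-SVP in the gas phase, in electronic energy, above the separated molecules. Next stands a 3.8 kcal/mol barrier at B3LYP-D3(BJ)/6-31G(d)//B3LYP-D3(BJ)/def2-SVP in the gas phase, in electronic energy, above the separated molecules. Then comes a 7.4 kcal/mol barrier at B3LYP-D3(BJ)/def2-TZVP//B3LYP-D3(BJ)/def2-SVP in the gas phase, in electronic energy, above the separated molecules. The remaining entry is an 11.9 kcal/mol barrier at ωB97X-D/def2-TZVP//B3LYP-D3(BJ)/def2-SVP in the gas phase, in electronic energy, above the separated molecules.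

That leaves the energy between starting materials and product, taken in the same order. The calculation has a -39.0 kcal/mol reaction energy at B3LYP-D3(BJ)/def2-SVP in the gas phase, in electronic energy, between the separate, relaxed molecules of the two sides and a -41.8 kcal/mol reaction energy at B3LYP-D3(BJ)/6-31G(d)//B3LYP-D3(BJ)/def2-SVP in the gas phase, in electronic energy, between the separate, relaxed molecules of the two sides. Beside these stand a -35.5 kcal/mol reaction energy at B3LYP-D3(BJ)/def2-TZVP//B3LYP-D3(BJ)/def2-SVP in the gas phase, in electronic energy, between the separate, relaxed molecules of the two sides and a -39.6 kcal/mol reaction energy at ωB97X-D/def2-TZVP//B3LYP-D3(BJ)/def2-SVP in the gas phase, in electronic energy, between the separate, relaxed molecules of the two sides.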